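Let us take a case where somebody had to guess before any number was on hand. What could the forecaster see? The drawn structures, the bonds that change, the method and the medium. What could it not see? Any energy, any length, any bond order from the calculation.

Start where it started, with the structures. The reactant is `[CH3:4]C[C@@H](C)N[CH:9]=[O:5]`, an open chain with a formamide group at one end and a terminal methyl carbon, C4, at the other. With labels the whole step reads `C[C@H](C[CH3:4])N[CH:9]=[O:5]>>C[C@@H]1C[CH-:4][O+:5]=[CH:9]N1.[H][H]`. Look at what has to happen. C4 gives up both H4a and H4b: C4-H4a breaks and C4-H4b breaks. The two hydrogens pair up, so H4a-H4b forms and dihydrogen leaves. The formamide oxygen O5 reaches over, and C4-O5 forms. Count the ring atoms in `C[C@@H]1C[CH-:4][O+:5]=[CH:9]N1` and you find six. As drawn, C4 carries a negative formal charge and O5 a positive one.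

Now the reasoning of the forecaster. The forecaster reasoned that C4 has only a methylene neighbour and that taking two hydrogens from it at once should be costly. It reasoned that the formamide oxygen would be a weak nucleophile, so that the new bond to C4 should pay back few of the costs. The forecaster judged that the charge-separated product should lie high above the reactant. From that it expected a very high barrier. It also expected a transition state resembling the product. The hydrogen-hydrogen distance should then be close to that of the free molecule, only slightly stretched. The carbon-oxygen distance should be on its way toward its final value, somewhat stretched against a normal single bond.

What does the saddle point look like? The calculation gives 2.18 Å for C4-O5 and 0.86 Å for H4a-H4b and 1.49 Å for C4-H4a and 2.07 Å for C4-H4b at the transition state. For reference, the far end of the path has C4-O5 at 1.37 Å at the product end of the path and H4a-H4b at 0.77 Å. You see that the two hydrogens leave C4 unevenly: C4-H4b at the transition state, 2.07 Å, is longer than C4-H4a, 1.49 Å.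

How far has each bond come? One convention is needed here: bond orders are Wiberg bond orders in the IAO basis and charges are IAO charges, at B3LYP-D3(BJ)/def2-SVP. By that count, H4a-H4b stands at 66% of its change in bond order at the transition state, and C4-H4a stands at 66% of its change in bond order. For the other hydrogen, C4-H4b stands at 69% of its change in bond order. And the ring closure? C4-O5 stands at 21% of its change in bond order. As for the sequence, along the path H4a-H4b changes before C4-O5, and the path runs in one stage. Over the whole set, the four forming and breaking bonds have made 56% of their change in bond order on average at the transition state.

Which motion carries the molecule over the top? The calculation finds a single imaginary frequency of 632i cm-1. Within that mode, of the stretching of the four forming and breaking bonds in the imaginary mode, C4-H4a makes up 44%, and of the stretching of the four forming and breaking bonds in the imaginary mode, C4-H4b makes up 47%.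

Now you need energies, and a convention for them: unless something else is named, an energy here is an electronic energy at ωB97M-V/def2-TZVP on geometries from B3LYP-D3(BJ)/def2-SVP in the gas phase, and a barrier is counted from the minimum at the reactant end of the path. How high is the climb? The calculation gives a barrier of 116.3 kcal/mol in electronic energy above the minimum at the reactant end of the path at ωB97M-V/def2-TZVP//B3LYP-D3(BJ)/def2-SVP in the gas phase. Where does the path end? It ends with a reaction energy of 100.3 kcal/mol in electronic energy between the minima at the two ends of the path at ωB97M-V/def2-TZVP//B3LYP-D3(BJ)/def2-SVP in the gas phase. Does the choice of functional move the barrier? On this one geometry the barrier in electronic energy above the minimum at the reactant end of the path in the gas phase comes to 114.1 kcal/mol at B3LYP-D3(BJ)/def2-SVP, 119.1 kcal/mol at M06-2X/def2-TZVP and 116.3 kcal/mol at ωB97M-V/def2-TZVP.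

That leaves the verdicts, item by item. On the height: the blind forecast of 108.0 kcal/mol for the barrier in electronic energy above the minimum at the reactant end of the path at ωB97M-V/def2-TZVP//B3LYP-D3(BJ)/def2-SVP in the gas phase came out 8.3 kcal/mol too low. On the ring-closing distance: the blind forecast of 1.90 Å for C4-O5 at the transition state came out 0.28 Å too short. On the pair of hydrogens: the forecast of 0.98 Å for H4a-H4b came out 0.12 Å too long, which counts as a hit. On the character of the saddle point: the blind forecast that the transition state would be late does not hold: the transition state is central.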